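`C[C:5](=[O:1])/[C:6](O)=[C:2](\C)N`

The bonds to be made and broken all lie among O1, C2, C5 and C6 in `C[C:5](=[O:1])/[C:6](O)=[C:2](\C)N>>C[C:5]1=[C:6](O)[C:2](C)(N)[O:1]1`. This step is classed by the bonds that change in it: a carbon-oxygen bond forms, a carbon-carbon single bond becomes a double bond, a carbon-carbon double bond becomes a single bond and a carbon-oxygen double bond becomes a single bond; the other members are steps that start from one molecule, taken from a public data set and computed anew, that share this pattern. The sorting looks at the changing bonds and at which of them share an atom, at nothing beyond in the molecule; the members hold up to 9 non-hydrogen atoms. The reactant is an open chain of five carbon atoms and contains no ring. C5 is the carbonyl carbon of an acetyl group: it carries a methyl group, holds O1 by a double bond and is joined to C6 by a single bond. C6 bears a hydroxyl group and is joined by a double bond to C2, which bears a methyl group and an amino group. The atoms O1, C5, C6 and C2 therefore form an unbranched run of four, with a double bond at each end and a single bond in the middle. The new bond C2-O1 joins the two ends of that run. In the same step, C6-C2 drops to a single bond, C6-C5 rises to a double bond and C5-O1 drops to a single bond. At the saddle point, the reacting atoms form a ring of four atoms. The product is a four-membered ring of one oxygen and three carbon atoms. Its C2 is a saturated carbon bearing O1, a methyl group and an amino group, while its C5 bears O1 and a methyl group, and its C6 bears a hydroxyl group. Counted from the minimum at the reactant end of the path: electronic energies, gas phase, geometries from B3LYP-D3(BJ)/def2-SVP throughout. Between M06-2X/def2-TZVP and ωB97M-V/def2-TZVP this step's barrier moves by -2.7 kcal/mol: from 41.4 kcal/mol to 38.7 kcal/mol. In its class, 123 steps computed alike, the same change comes to -2.5 kcal/mol in the median and to between -3.0 kcal/mol and -2.0 kcal/mol in eight of ten: this step lies inside that span. For a next step computed alike expect the barrier at ωB97M-V/def2-TZVP within 0.5 kcal/mol of its barrier at M06-2X/def2-TZVP plus the class's median: eight of ten or more of the counted steps lay inside. Left as it stands, this step's 41.4 kcal/mol at M06-2X/def2-TZVP lies 2.7 kcal/mol from its barrier at ωB97M-V/def2-TZVP; the sum with the median, 38.9 kcal/mol, is 0.2 kcal/mol off, within the allowance. This step belongs to the 123 steps counted.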